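`C/[CH:1]=[C:6](/C)[O:3][B:5](C)C.C[CH:9]=[O:4]`

The ring of atoms in which the bonds change has six members, C1, C6, O3, B5, O4 and C9, in that order around it. The reaction as drawn is `C/[CH:1]=[C:6](/C)[O:3][B:5](C)C.C[CH:9]=[O:4]>>C[C@H:1]([C:6](C)=[O:3])[C@@H:9](C)[O:4][B:5](C)C`. The step drawn here, read from left to right, is an aldol addition of a boron enolate to an aldehyde over a ring of six in which boron passes from the enolate's oxygen to the aldehyde's.

The left side holds two molecules. The enolate `C/[CH:1]=[C:6](/C)[O:3][B:5](C)C` has its double bond between C1 and C6; C1 bears a methyl group and one hydrogen, C6 bears a methyl group and O3, and B5, bound to O3, carries two methyl groups. As drawn, the methyl group on C1 lies on the same side of that double bond as O3. The aldehyde `C[CH:9]=[O:4]` has C9 doubly bonded to O4, with a methyl group and one hydrogen on C9. The right side holds one molecule, `C[C@H:1]([C:6](C)=[O:3])[C@@H:9](C)[O:4][B:5](C)C`, a ketone with its carbonyl carbon at C6 and with O4, now bound to boron, on C9. The new bonds are C1-C9 and B5-O4, and O3-B5 is lost. C6-O3 rises to a double bond, C1-C6 drops to a single bond, and O4-C9 drops to a single bond. C1 and C9 are neighbouring stereocentres in the product, each drawn with a defined configuration.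

A single level serves throughout, B3LYP-D3(BJ)/def2-SVP in the gas phase, for geometries and harmonic frequencies too; in this class two molecules become one; the two reaction energies told here are taken between the separate, relaxed molecules of the two sides, as the product side's energy less the reactant side's; 298.15 K, every species an ideal gas at 1 atm; the entropy term means minus the temperature times the entropy of the product side less that of the reactant side, so lost entropy shows as a plus. This step has an electronic reaction energy of -27.4 kcal/mol; in free energy it stands at -10.9 kcal/mol: a correction of +16.5 kcal/mol. The entropy term, taken alone, is +13.2 kcal/mol: joining two molecules into one turns translation and rotation into vibration; the rest of the correction, +3.3 kcal/mol, is zero-point energy and thermal enthalpy. Over all 30,148 computed steps in which two molecules become one, whatever their class, none larger than 28 non-hydrogen atoms, +18.1 kcal/mol is the median correction, and from +16.0 kcal/mol to +19.8 kcal/mol lie four in five; where no class is known, the rule by the count of molecules serves: add 18.1 kcal/mol to the electronic reaction energy and keep a margin of 2.1 kcal/mol. That count is mostly of cycloadditions, though, and a whole class of any kind can lie outside its margin, often at about 15 kcal/mol. For the 70 steps counted in this class alone the correction has a median of +16.3 kcal/mol and spans +15.0 kcal/mol to +16.9 kcal/mol in four cases of five; this step's own correction lies inside that range. The class's rule gives a further step's reaction energy in free energy as its electronic reaction energy plus 16.3 kcal/mol, and its margin is 1.3 kcal/mol, which is that range's greatest distance from the median and holds at least four in five of the counted corrections; a margin here is on the correction alone, not on the reaction energy's own accuracy. This step by the count of molecules: -9.3 kcal/mol, against -10.9 kcal/mol from the calculation, a gap of 1.6 kcal/mol, inside the count's margin of 2.1 kcal/mol. The class's rule yields -27.4 kcal/mol plus 16.3 kcal/mol, that is -11.1 kcal/mol, and leaves 0.2 kcal/mol to the computed -10.9 kcal/mol: inside the class's margin of 1.3 kcal/mol; here the class's rule comes nearer.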